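Start with what the forecaster had. It had the structures, the bonds that change, the level and the medium. It had no number from the calculation. I begin from the same place. The reaction as drawn is `FC(F)[C:4]#[N+:6][S-:9].COC(=O)O[CH:7]=[C:8](C)C>>COC(=O)O[C@H:7]1[S:9][N:6]=[C:4](C(F)F)[C:8]1(C)C`. As drawn, from left to right, this step is a 1,3-dipolar cycloaddition of a nitrile sulfide to an alkene. Partner A is `FC(F)[C:4]#[N+:6][S-:9]`, which bears C4, N6 and S9, and partner B is `COC(=O)O[CH:7]=[C:8](C)C`, which bears C7 and C8.

I read the drawing. C4 carries the difluoromethyl group and is triply bonded to N6. N6 carries S9 at its far end. C7 carries the carbonate oxygen and a hydrogen. C8 carries two methyl groups. C7 and C8 share a double bond. C4-C8 forms. S9-C7 forms. C4-N6 drops to a double bond. C8-C7 drops to a single bond. The product holds a five-membered ring.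

Now the forecaster's line of thought. It reasoned that the carbonate oxygen would push density onto C8. It reasoned that the difluoromethyl group would make C4 the electrophilic end of the dipole. It concluded that C8 should pair with C4, and that this contact should be the shorter one. The forecaster reasoned that the sulfur end would be slow to bond to C7. It thought that the long covalent radius of sulfur would put S9-C7 well beyond C4-C8. It reasoned that the two methyl groups on C8 would raise the barrier. It thought that the strong electronic match would hold the electronic part in check. It argued that bringing two molecules together would add a further cost in free energy. The gain of two strong sigma bonds should make the step strongly exergonic. The forecaster judged that such a step should have its transition state on the reactant side, and it concluded that the transition state would be early.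

I go to the saddle point. The calculation has C4-C8 at 2.26 Å at the transition state. The forecast of 2.15 Å for C4-C8 came out 0.11 Å too short, which counts as a hit.

The sulfur contact is next. The optimised structure has S9-C7 at 2.87 Å. The forecast of 2.55 Å for S9-C7 came out 0.32 Å too short.

Where do these contacts end up? The path closes with C4-C8 at 1.53 Å at the product end of the path and S9-C7 at 1.85 Å.

I turn to bond orders. Bond orders are Wiberg bond orders in the IAO basis and charges are IAO charges, at B3LYP-D3(BJ)/def2-SVP. The saddle point carries C4-C8 with a bond order of 0.27 at the transition state and S9-C7 with a bond order of 0.21. The two multiple bonds stand at C4-N6 with a bond order of 2.14 and C8-C7 with a bond order of 1.54.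

How far along is the step? C4-C8 has made 28% of its change in bond order, and S9-C7 has made 22% of its change in bond order. The two forming bonds have made 25% of their change in bond order on average. The blind forecast that the transition state would be early holds: this is an early transition state.

Which way does charge move? Partner A has taken up 0.09 e of charge at the transition state, and partner B has given up 0.09 e of charge at the transition state. I check the frontier orbitals next. The gap from the HOMO of partner B to the LUMO of partner A at B3LYP-D3(BJ)/def2-SVP, 4.9 eV, is smaller than the gap from the HOMO of partner A to the LUMO of partner B at B3LYP-D3(BJ)/def2-SVP, 6.9 eV.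

Now the energies. What follows is free energy (harmonic, 1 atm) at B3LYP-D3(BJ)/def2-TZVP on geometries from B3LYP-D3(BJ)/def2-SVP in the gas phase wherever nothing else is named, with each barrier counted from the separated molecules. Bending the molecules has a price, and the calculation charges 14.3 kcal/mol of electronic energy to distort partner A into its transition-state shape at B3LYP-D3(BJ)/def2-SVP in the gas phase. Then comes 7.6 kcal/mol of electronic energy to distort partner B into its transition-state shape at B3LYP-D3(BJ)/def2-SVP in the gas phase. Against those stands an electronic interaction energy of -20.2 kcal/mol between the two distorted partners at the transition state at B3LYP-D3(BJ)/def2-SVP in the gas phase.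

I look across the whole step. The two ends differ by a reaction energy of -27.6 kcal/mol in free energy (harmonic, 1 atm) between the separate, relaxed molecules of the two sides at B3LYP-D3(BJ)/def2-TZVP//B3LYP-D3(BJ)/def2-SVP in the gas phase.

How high is the pass? With the saddle point and the minima on both sides kept as optimised at B3LYP-D3(BJ)/def2-SVP, the barrier in free energy (harmonic, 1 atm) above the separated molecules in the gas phase comes to 17.1 kcal/mol at B3LYP-D3(BJ)/def2-SVP, 22.1 kcal/mol at M06-2X/6-311+G(d,p), 17.4 kcal/mol at PBE0-D3(BJ)/def2-SVP, 21.7 kcal/mol at ωB97X-D/def2-SVP and 21.6 kcal/mol at B3LYP-D3(BJ)/def2-TZVP. The blind forecast of 22.0 kcal/mol for the barrier in free energy (harmonic, 1 atm) above the separated molecules at B3LYP-D3(BJ)/def2-TZVP//B3LYP-D3(BJ)/def2-SVP in the gas phase came out 0.4 kcal/mol too high, which counts as a hit. For steps much like this one the more reliable ωB97M-V/def2-TZVP puts the reaction energy about 12 kcal/mol lower than B3LYP-D3(BJ)/def2-TZVP does, which would make it about -40 kcal/mol in free energy for this step.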